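Question: for the step `CC(=O)[C:7]#[N+:2][N-:5]C.COC(=O)C[N:6]=[CH2:9]>>COC(=O)C[N:6]1[C:7](C(C)=O)=[N:2][N:5](C)[CH2:9]1`, in which partner A is `C[N-:5][N+:2]#[C:7]C(C)=O`, which bears N2, N5 and C7, and partner B is `[CH2:9]=[N:6]CC(=O)OC`, which bears N6 and C9, which bonds change, in what sequence, and how high is the barrier?

The frontier orbitals open the answer. Partner A has the HOMO of partner A at -6.5 eV at B3LYP-D3(BJ)/def2-SVP and the LUMO of partner A at -1.5 eV at B3LYP-D3(BJ)/def2-SVP. Partner B has the HOMO of partner B at -7.1 eV at B3LYP-D3(BJ)/def2-SVP and the LUMO of partner B at -0.6 eV at B3LYP-D3(BJ)/def2-SVP. Which pairing of a filled with an empty orbital has the narrower gap? Here the gap from the HOMO of partner B to the LUMO of partner A at B3LYP-D3(BJ)/def2-SVP, 5.6 eV, is smaller than the gap from the HOMO of partner A to the LUMO of partner B at B3LYP-D3(BJ)/def2-SVP, 5.9 eV.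

As drawn, from left to right, this step is a 1,3-dipolar cycloaddition of a nitrile imine to an imine.

Now the structures. In partner A, C7 carries the acetyl group and is drawn triply bonded to N2, which bears the formal positive charge, while N5 bears the formal negative charge and a methyl group. In partner B, N6 carries a methylene group attached to the ester group and is drawn doubly bonded to C9, a methylene end. Two bonds must form, C7-N6 and N5-C9, and the product holds a five-membered ring. N6-C9 drops to a single bond, and C7-N2 is drawn double on the product side.

How long are the two new bonds at the saddle point? The reacting atoms form a ring of five atoms in that structure, which has C7-N6 at 2.15 Å and N5-C9 at 2.45 Å at the transition state. The product has C7-N6 at 1.42 Å at the product end of the path and N5-C9 at 1.46 Å.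

For the next question, charges are IAO charges and bond orders are Wiberg bond orders in the IAO basis, at B3LYP-D3(BJ)/def2-SVP. How far has each new bond come? C7-N6 has made 25% of its change in bond order at the transition state, and N5-C9 has made 16% of its change in bond order. On average the two forming bonds stand at 21% of their change in bond order, and the transition state is early. The bonds of the two partners stand at C7-N2 with a bond order of 1.95 at the transition state, N6-C9 with a bond order of 1.76 and N5-N2 with a bond order of 1.51.

In what sequence do the new bonds change? Along the path C7-N6 changes before N5-C9, and the path has a single stage.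

How high is the climb? The setting, unless another is named: electronic energy, ωB97M-V/def2-TZVP//B3LYP-D3(BJ)/def2-SVP, the gas phase, with a barrier measured from the separated molecules. The calculation gives a barrier that comes to 2.2 kcal/mol above the separated molecules, in electronic energy at ωB97M-V/def2-TZVP//B3LYP-D3(BJ)/def2-SVP in the gas phase. Where does the step end? It closes with a reaction energy that comes to -70.4 kcal/mol between the separate, relaxed molecules of the two sides, in electronic energy at ωB97M-V/def2-TZVP//B3LYP-D3(BJ)/def2-SVP in the gas phase.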